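Look at what sits on the reacting carbons in `O=[C:2]=[CH:3]C(F)(F)F.CC(C)[C:7](C)=[C:4]=O>>CC(C)[C@:7]1(C)[C:2](=O)[C@@H:3](C(F)(F)F)[C:4]1=O`. As drawn, from left to right, this step is a [2+2] cycloaddition of two ketenes to a cyclobutane-1,3-dione. What do you find on the left-hand ketene? Its central carbon, C2, carries the oxygen, and its terminal carbon, C3, carries one hydrogen and a trifluoromethyl group. And on its partner? There the central carbon is C4, again with an oxygen, and the terminal carbon, C7, carries a methyl group and an isopropyl group. Which bonds must form? The terminal carbon of each ketene bonds to the central carbon of the other: C3-C4 forms, and C2-C7 forms. Which bonds give way? C3-C2 drops to a single bond, and C7-C4 drops to a single bond as well. What is the product, then? It is a four-membered ring of carbons in which C2 and C4 are carbonyl carbons, each bonded to both C3 and C7. C3 is the one ring carbon that bears a hydrogen. The zero of every barrier is the separated molecules; no structure was relaxed in a solvent model: each such model acts on the gas-phase geometries as they are; the barriers told here are electronic energies, all at B3LYP-D3(BJ)/def2-SVP. This step's barrier is 23.5 kcal/mol in the gas phase and 19.7 kcal/mol in a conductor-like polarizable continuum model of acetonitrile, a shift of -3.8 kcal/mol with the change of medium. Across the 45 steps counted in this class, this change of medium moves the barrier by -4.7 kcal/mol in the median; -6.5 kcal/mol to -3.3 kcal/mol covers eight of ten steps; this step belongs to those counted and lies within that span. With a further step of the class in view, take 4.7 kcal/mol off its barrier in the gas phase to estimate the one in the conductor-like model of acetonitrile; the margin on that is 1.8 kcal/mol (so far does the span reach from its median); the margin tells how well the one medium's barrier can stand in for the other's, nothing on the continuum model's accuracy. Taking this step as the case, 23.5 kcal/mol less 4.7 kcal/mol is 18.8 kcal/mol; in the conductor-like model of acetonitrile the calculation finds 19.7 kcal/mol; the two lie 0.9 kcal/mol apart, inside the margin; the barrier in the gas phase, left as it is, lies 3.8 kcal/mol from the value computed in the conductor-like model of acetonitrile.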